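In `C[C:3](=O)[O:6]/[CH:7]=[N:9]/c1ccc(C#N)cc1>>C[C:3](=O)[N:9](c1ccc(C#N)cc1)[CH:7]=[O:6]`, N9-C3 forms.

In the same step, O6-C3 breaks.

The step drawn here, read from left to right, is a Mumm rearrangement.

What is the starting molecule? It is `C[C:3](=O)[O:6]/[CH:7]=[N:9]/c1ccc(C#N)cc1`, and its reacting atoms form an open chain from C3 through O6 and C7 to N9. C3 is the carbon of an acetyl group: it carries a methyl group, a doubly bonded oxygen and O6. O6 links C3 to C7, a carbon that bears one hydrogen. C7 is joined to N9 by a double bond.

What sits on the nitrogen? N9 carries a benzene ring, and a cyano group stands on the ring carbon opposite N9.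

Does anything change beyond the two bonds named at the start? Yes, the bonds along the chain change as well. C7-O6 rises to a double bond, and C7-N9 drops to a single bond. The methyl group, the doubly bonded oxygen on C3, the hydrogen on C7 and the cyano-bearing ring keep their neighbours. One molecule goes in and one comes out, with the same atoms.

What is new in the product? It is `C[C:3](=O)[N:9]([CH:7]=[O:6])c1ccc(C#N)cc1`. N9 now bears the acetyl group and a formyl group beside its ring, and O6 is the formyl oxygen, bonded to C7 alone.

Geometries from B3LYP-D3(BJ)/def2-SVP; on them electronic energies in the gas phase, barriers from the reactant at its lowest located minimum.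

At B3LYP/def2-SVP this step's barrier is 20.2 kcal/mol, at B3LYP-D3(BJ)/def2-SVP 18.5 kcal/mol: a move by -1.7 kcal/mol.

The class's own record, 110 steps computed alike: a median move of -1.0 kcal/mol, eight of ten from -2.0 kcal/mol to +0.3 kcal/mol: this step lies inside that span.

What to allow for on a next step of this class computed alike: 1.3 kcal/mol around the barrier at B3LYP/def2-SVP with the class's median added, as in eight of ten or more of these steps.

For this step the sum is 19.2 kcal/mol and the barrier at B3LYP-D3(BJ)/def2-SVP 18.5 kcal/mol: 0.7 kcal/mol apart, within the allowance; taken as it is, the barrier at B3LYP/def2-SVP misses that at B3LYP-D3(BJ)/def2-SVP by 1.7 kcal/mol; this step is one of the 110 steps counted.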